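`C/[CH:5]=[CH:7]/[CH:9]=[CH2:4].Fc1ccc(C[CH:3]=[O:1])cc1`

Six atoms make up the ring to watch, C3, O1, C5, C7, C9 and C4, and the step is drawn like this: `C/[CH:5]=[CH:7]/[CH:9]=[CH2:4].Fc1ccc(C[CH:3]=[O:1])cc1>>C[C@@H:5]1[CH:7]=[CH:9][CH2:4][C@H:3](Cc2ccc(F)cc2)[O:1]1`. Reading the drawing as a synthetic chemist, I see a diene with a methyl group on C5 and a bare methylene end at C4, plus an aldehyde whose C3 carries the fluorophenylmethyl group. C4-C3 and C5-O1 are the new bonds. C3-O1 drops to a single bond, C4-C9 and C7-C5 each drop to a single bond, and C9-C7 rises to a double bond. The product is a six-membered ring holding one oxygen, with C3 and C5 as the ring carbons on either side of O1. The transition state of this path is endo.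

The step drawn here, read from left to right, is a hetero-Diels-Alder reaction of a diene with a heterodienophile.

Before planning anything around this step, I want to know how high the pass is. Which figure do I quote for it, and does that figure change with the kind of energy or the method? The setting, unless another is named: electronic energy, ωB97M-V/def2-TZVP//B3LYP-D3(BJ)/def2-SVP, the gas phase, with a barrier measured from the separated molecules. On that footing the calculation gives a 20.6 kcal/mol barrier in electronic energy above the separated molecules at ωB97M-V/def2-TZVP//B3LYP-D3(BJ)/def2-SVP in the gas phase.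

Now the terms go on one at a time. Zero-point energy is the vibrational energy that a molecule keeps even in its lowest state. With that term included, the calculation arrives at a 22.9 kcal/mol barrier in electronic energy with zero-point energy above the separated molecules at ωB97M-V/def2-TZVP//B3LYP-D3(BJ)/def2-SVP in the gas phase. The next rung of the ladder is a 21.8 kcal/mol barrier in enthalpy above the separated molecules at ωB97M-V/def2-TZVP//B3LYP-D3(BJ)/def2-SVP in the gas phase. The first free-energy figure is a 37.2 kcal/mol barrier in free energy (harmonic, 1 atm) above the separated molecules at ωB97M-V/def2-TZVP//B3LYP-D3(BJ)/def2-SVP in the gas phase. Handling the low modes differently yields a 37.5 kcal/mol barrier in free energy (low modes after Grimme, 1 atm) above the separated molecules at ωB97M-V/def2-TZVP//B3LYP-D3(BJ)/def2-SVP in the gas phase. Switching the standard state brings a 35.3 kcal/mol barrier in free energy (harmonic, 1 M) above the separated molecules at ωB97M-V/def2-TZVP//B3LYP-D3(BJ)/def2-SVP in the gas phase. With both changes in place, the figure is a 35.6 kcal/mol barrier in free energy (low modes after Grimme, 1 M) above the separated molecules at ωB97M-V/def2-TZVP//B3LYP-D3(BJ)/def2-SVP in the gas phase.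

The geometries now stay put while the method changes. What does each method say about the same saddle point? Side by side, the barrier in electronic energy above the separated molecules in the gas phase, always with the saddle point and the minima on both sides as optimised at B3LYP-D3(BJ)/def2-SVP, comes to 14.2 kcal/mol at B3LYP-D3(BJ)/def2-SVP, 13.8 kcal/mol at B3LYP-D3(BJ)/6-31G(d), 17.0 kcal/mol at M06-2X/6-31G(d) and 20.6 kcal/mol at ωB97M-V/def2-TZVP. With B3LYP-D3(BJ)/def2-SVP as the reference, B3LYP-D3(BJ)/6-31G(d)//B3LYP-D3(BJ)/def2-SVP moves the barrier, counted from the separated molecules, by no more than 0.4 kcal/mol, in electronic energy in the gas phase: the two values count as about the same. With B3LYP-D3(BJ)/def2-SVP as the reference, M06-2X/6-31G(d)//B3LYP-D3(BJ)/def2-SVP gives a barrier, counted from the separated molecules, that is 2.8 kcal/mol higher, in electronic energy in the gas phase.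

Where does the step lead? It ends at a reaction energy of -21.8 kcal/mol in electronic energy between the minima at the two ends of the path at ωB97M-V/def2-TZVP//B3LYP-D3(BJ)/def2-SVP in the gas phase. The path also shows a reaction energy of -18.8 kcal/mol in electronic energy between the minima at the two ends of the path at B3LYP-D3(BJ)/def2-SVP in the gas phase.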